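At the reactant end of the path stands `C[C:2](=O)[N@H+:9]([O-:1])[C:4]#N`, with every bond still as drawn. The central atom is N9, a nitrogen with a formal positive charge and four partners: the acetyl carbon C2, one hydrogen, the oxygen O1 with its formal negative charge, and C4, the carbon of the cyano group. The product is `C[C:2](=O)[NH:9][O:1][C:4]#N`. In it N9 is neutral and keeps C2, the hydrogen and O1, while C4 now sits on O1. Comparing the two drawings gives the list of events. O1-C4 forms. N9-C4 breaks. The bond between N9 and O1 is drawn single on both sides, so the cyano group moves from one end of that bond to the other, and the two formal charges vanish on the way. The three atoms N9, O1 and C4 are the reacting atoms, and at the transition state they form a ring of three atoms. The methyl group, the carbonyl oxygen and the nitrogen of the cyano group keep their partners throughout.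

Several things are open. How high is the top of the path? Where along the bond changes does it lie? How far apart are O1 and C4 there, and how much of the link from N9 to C4 is left? And does the shift run through in one go, or does it pause?

Two conventions come before the numbers. On energies, unless something else is named, an energy here is an electronic energy at B3LYP-D3(BJ)/def2-SVP in the gas phase, and a barrier is counted from the minimum at the reactant end of the path. On bonding, the bond orders are of Wiberg's kind, in the IAO basis.

The place to look is the triangle itself, at the stage where C4 still hangs on N9 and O1 has come within reach of it. In the calculation, at 24% of the stretch of the path in which the bonds change the electronic energy at B3LYP-D3(BJ)/def2-SVP in the gas phase is 17.7 kcal/mol above the minimum at the reactant end of the path, with O1-C4 at 1.68 Å (bond order 0.43), N9-C4 at 1.42 Å (0.86). The top of the path is close by: the transition state lies at 26% of the stretch of the path in which the bonds change. As a verdict on its position, judged by how far the bond changes have come, the transition state is early. The height of the climb is a barrier in electronic energy above the minimum at the reactant end of the path at B3LYP-D3(BJ)/def2-SVP in the gas phase that comes to 17.7 kcal/mol. A single-point energy on the same geometries yields a barrier in electronic energy above the minimum at the reactant end of the path at ωB97M-V/def2-TZVP//B3LYP-D3(BJ)/def2-SVP in the gas phase that comes to 19.6 kcal/mol.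

Beyond the top, the two changing bonds can each be followed to the midpoint of its own change. For the new bond, O1-C4 is half changed at 38% of the stretch of the path in which the bonds change. For the old one, N9-C4 is half changed at 54% of that stretch. On the question of a pause, along the path the bonds change in one stage.

What remains is the product end, where the thing to look at is the cyano carbon on its new partner, the gap that has opened between it and N9, and the energy of the molecule against its starting point. There, at 97% of the stretch of the path in which the bonds change the electronic energy at B3LYP-D3(BJ)/def2-SVP in the gas phase is 21.8 kcal/mol below the minimum at the reactant end of the path, with O1-C4 at 1.31 Å (bond order 1.09), N9-C4 at 1.92 Å (0.08).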